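`C/[CH:9]=[CH:1]/[CH2:4][CH2:8]/[CH:6]=[CH:5]/c1ccco1`

How high is the barrier of this rearrangement, and how far does that number differ from one surrounding to another?

Let us begin with the ring of atoms in which the bonds change: at the transition state the reacting atoms form a ring of six, a boat, and they are C9, C1, C4, C8, C6 and C5. Take the reaction as drawn, with those atoms labelled: `C/[CH:9]=[CH:1]/[CH2:4][CH2:8]/[CH:6]=[CH:5]/c1ccco1>>C[C@@H:9]([CH:1]=[CH2:4])[C@H:5](c1ccco1)[CH:6]=[CH2:8]`.

Read the left side along the chain. A methyl group stands on C9, and C9 is double-bonded to C1. C1 is joined to the methylene carbon C4, C4 to the methylene carbon C8, and C8 to C6. C6 is double-bonded to C5, and C5 carries the furan ring, attached through the ring carbon next to the oxygen. So the open chain holds two carbon-carbon double bonds with two methylene carbons between them.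

Now read the right side. C9 and C5, the two ends of that six-atom stretch, are bonded to each other, and C4 and C8 are no longer bonded. So C9-C5 forms as the new bond, and C4-C8 breaks, in the same step. The double bonds shift in that step too: C1-C4 rises to a double bond and C8-C6 rises to a double bond, whereas C9-C1 drops to a single bond and C6-C5 drops to a single bond.

What results is a branched isomer. No atom leaves and none arrives. C4 and C8 are now the methylene ends of two vinyl groups. C9 bears the methyl group and one vinyl group, C5 bears the furan ring and the other, and both are drawn as stereocentres. The furan ring itself stands unchanged on both sides.

How high, then, is the saddle point between these two structures?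

No structure was relaxed in a solvent: each number there rests on single points at the gas-phase geometries and is set against the gas phase; energies are electronic, at B3LYP-D3(BJ)/def2-SVP, the barrier counted from the minimum at the reactant end of the path; 0.5 kcal/mol or less counts as about the same.

The calculation finds a barrier of 39.0 kcal/mol in the gas phase.

In acetonitrile the conductor-like model leaves the barrier unchanged to the tenth of a kcal/mol and SMD raises it by 0.9 kcal/mol: the first counts as about the same as in the gas phase.

In toluene the conductor-like model leaves the barrier unchanged to the tenth of a kcal/mol and SMD raises it by 1.3 kcal/mol: the first counts as about the same as in the gas phase.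

In the conductor-like model the barrier comes out about the same in acetonitrile and in toluene: 0.0 kcal/mol apart.

By charge is meant the IAO charge.

The labelled atoms are the six carbons C9, C1, C4, C8, C6 and C5 of the chain as drawn: at them C9-C5 forms, C4-C8 breaks, C1-C4 and C8-C6 rise to double bonds, and C9-C1 and C6-C5 drop to single bonds.

The labelled atoms bear about as much charge, whatever its sign, at the transition state as at the reactant end of the path.

Of every 100 steps computed alike whose labelled atoms bear about as much charge, signs aside, at the transition state, acetonitrile in the conductor-like model lowers the barrier in 54, leaves it about the same in 33 and raises it in 13: this step is one of the 33 with about the same barrier; in SMD acetonitrile raises this step's barrier. B3LYP-D3(BJ)/def2-SVP puts this step's gas-phase barrier too low: on the same geometries ωB97M-V/def2-TZVP gives 47.2 kcal/mol.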